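Start with the drawing, and with what sits on the reacting atoms: `COC[C:4](COC)=[O+:3][BH3-:7]>>COC[CH:4](COC)[O:3][BH2:7]`. The step drawn here, read from left to right, is a hydride shift from boron to carbon in the Lewis adduct of a borane and a carbonyl compound. What do you see at C4? You see two methoxymethyl groups on the carbonyl carbon, and O3 joined to it by a double bond. Each group reaches C4 through its methylene carbon, which carries the methoxy oxygen. And at O3? It bears the formal positive charge and is bonded to B7, which carries three hydrogens, H7 among them, and the formal negative charge. Now read the product. You find the former H7 on C4, so H7-C4 forms and B7-H7 breaks. C4-O3 drops to a single bond, and C4 carries the former H7, O3 and the two methylene carbons. What of the charges? The product has none on O3 or B7, and B7 has two hydrogens. A solvent model enters by single points alone, on the geometries optimised in the gas phase; a barrier is counted from the reactant at its lowest located minimum; one level serves throughout, B3LYP-D3(BJ)/def2-SVP, and the energies are electronic. This step has a barrier of 18.5 kcal/mol in a conductor-like polarizable continuum model of acetonitrile and one of 18.9 kcal/mol in the SMD (solvation model based on density) continuum model of acetonitrile: a change of +0.4 kcal/mol. Among the steps counted for the class, 257 in all, a median shift of +0.6 kcal/mol is found, and a span of +0.3 kcal/mol to +0.8 kcal/mol for eight of ten; this step, itself counted, lies within that span. Should a further step of the class come up, its barrier in the conductor-like model of acetonitrile plus 0.6 kcal/mol stands for the one in the SMD model of acetonitrile; the margin that goes with the estimate is 0.3 kcal/mol, the farthest that the span runs from its median; such a margin leaves each model's own error aside. With this step's own numbers the rule reads 18.5 kcal/mol plus 0.6 kcal/mol, or 19.1 kcal/mol; computed in the SMD model of acetonitrile, the barrier is 18.9 kcal/mol; the two lie 0.2 kcal/mol apart, inside the margin; had nothing been added, 0.4 kcal/mol would lie between the two.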